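A: Start from the drawing, `C[S@:9](=[O:1])[CH2:6]/[CH:4]=[CH:5]/c1ccccn1>>C[S:9][O:1][C@H:5](c1ccccn1)[CH:4]=[CH2:6]`. On the left, S9 carries a methyl group, the oxygen O1 and the methylene carbon C6. C6 is joined to C4, and C4 is double-bonded to C5, which bears a pyridine ring.

B: Which bonds have to change?

A: C5-O1 forms and C6-S9 breaks. C5-C4 drops to a single bond, C4-C6 rises to a double bond, and S9-O1 drops to a single bond. At the transition state the reacting atoms form a ring of five atoms.

As drawn, from left to right, this step is a [2,3]-sigmatropic rearrangement of an allylic sulfoxide or selenoxide (the Mislow-Evans type).

B: What would one expect from these structures alone?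

A: The forecaster reasoned that the soft carbon-sulfur bond would stretch easily. It argued that the strong, polarized sulfur-oxygen bond would work against this as O1 swung over to C5. The forecaster thought that the pyridine ring on C5 would lose its conjugation with the double bond. It reasoned that this loss would push the transition state higher. It concluded that the strong sulfoxide bond and the lost conjugation would leave the step uphill.

B: So how high is the climb, and where does the count begin?

A: Barriers are counted from the reactant at its lowest located minimum; unless something else is named they are given in electronic energy, in the gas phase, at ωB97M-V/def2-TZVP//B3LYP-D3(BJ)/def2-SVP. The calculation gives a barrier of 25.8 kcal/mol in electronic energy above the reactant at its lowest located minimum at ωB97M-V/def2-TZVP//B3LYP-D3(BJ)/def2-SVP in the gas phase. The blind forecast of 24.0 kcal/mol for the barrier in electronic energy above the reactant at its lowest located minimum at ωB97M-V/def2-TZVP//B3LYP-D3(BJ)/def2-SVP in the gas phase came out 1.8 kcal/mol too low, which counts as a hit.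

B: And from the minimum at the reactant end of the path?

A: That second starting point carries a barrier of 25.8 kcal/mol in electronic energy above the minimum at the reactant end of the path at ωB97M-V/def2-TZVP//B3LYP-D3(BJ)/def2-SVP in the gas phase.

B: Now keep the geometries and swap the method.

A: With the saddle point and the minima on both sides kept as optimised at B3LYP-D3(BJ)/def2-SVP, the barrier in electronic energy above the reactant at its lowest located minimum in the gas phase comes to 12.4 kcal/mol at B3LYP-D3(BJ)/def2-SVP, 19.4 kcal/mol at B3LYP-D3(BJ)/def2-TZVP, 19.9 kcal/mol at M06-2X/6-311+G(d,p) and 25.8 kcal/mol at ωB97M-V/def2-TZVP.

B: What are the shifts against the level of the geometry?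

A: For the first of the two comparisons, take the same functional: set against B3LYP-D3(BJ)/def2-SVP, B3LYP-D3(BJ)/def2-TZVP//B3LYP-D3(BJ)/def2-SVP raises the barrier, counted from the reactant at its lowest located minimum, by 7.0 kcal/mol, both in electronic energy in the gas phase. The other functional comes next: set against B3LYP-D3(BJ)/def2-SVP, M06-2X/6-311+G(d,p)//B3LYP-D3(BJ)/def2-SVP raises the barrier, counted from the reactant at its lowest located minimum, by 7.5 kcal/mol, both in electronic energy in the gas phase.

B: What does a continuum medium do to the same saddle point?

A: Take the polar medium with its two models. Going from the gas phase to a conductor-like polarizable continuum model of acetonitrile at B3LYP-D3(BJ)/def2-SVP, in electronic energy, raises the barrier, counted from the reactant at its lowest located minimum, by 3.2 kcal/mol. The second model gives its own figure: going from the gas phase to the SMD (solvation model based on density) continuum model of acetonitrile at B3LYP-D3(BJ)/def2-SVP, in electronic energy, raises the barrier, counted from the reactant at its lowest located minimum, by 2.8 kcal/mol.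

B: And the other medium?

A: Again there are two models. Going from the gas phase to a conductor-like polarizable continuum model of toluene at B3LYP-D3(BJ)/def2-SVP, in electronic energy, raises the barrier, counted from the reactant at its lowest located minimum, by 1.8 kcal/mol. The second one reads alongside it: going from the gas phase to the SMD (solvation model based on density) continuum model of toluene at B3LYP-D3(BJ)/def2-SVP, in electronic energy, raises the barrier, counted from the reactant at its lowest located minimum, by 1.6 kcal/mol.

B: Where does the step lead?

A: The step has a reaction energy in electronic energy between the minima at the two ends of the path at ωB97M-V/def2-TZVP//B3LYP-D3(BJ)/def2-SVP in the gas phase that comes to 4.4 kcal/mol. The path also shows a reaction energy in electronic energy between the minima at the two ends of the path at B3LYP-D3(BJ)/def2-SVP in the gas phase that comes to -3.6 kcal/mol. The two sides show a reaction energy in electronic energy between the separate, relaxed molecules of the two sides at ωB97M-V/def2-TZVP//B3LYP-D3(BJ)/def2-SVP in the gas phase that comes to 3.8 kcal/mol. The blind forecast of 9.0 kcal/mol for the reaction energy in electronic energy between the separate, relaxed molecules of the two sides at ωB97M-V/def2-TZVP//B3LYP-D3(BJ)/def2-SVP in the gas phase came out 5.2 kcal/mol too high.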